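The forecaster thought at once of a shift around a closed loop of atoms. I start from the same drawing, `CO[C:6]([O:5][C@@H:4](C(C)=O)[CH:1]=[CH2:7])=[CH2:8]`. C8 is a methylene end, double-bonded to C6. C6 carries a methoxy group and O5. O5 is tied to C4, and C4 bears an acetyl group and the vinyl unit with C1 and C7. The target is `CO[C:6](=[O:5])[CH2:8][CH2:7]/[CH:1]=[CH:4]/C(C)=O`. I go through the bonds. C8-C7 forms. O5-C4 breaks. C6-O5 rises to a double bond. C4-C1 rises to a double bond. C8-C6 drops to a single bond. C1-C7 drops to a single bond. At the transition state the reacting atoms form a ring of six atoms, in a boat shape, with the acetyl carbonyl group s-cis to the developing C4-C1 double bond.

Now the forecast. The forecaster reasoned that the methoxy group feeds electron density toward the methylene end. It reasoned that this should ease the climb compared with a bare parent ether. The forecaster argued that the acetyl group would help the carbon-oxygen cleavage, since it pictured the developing allyl piece conjugated with the carbonyl group. The forecaster thought the boat would add to the cost through eclipsing and poorer overlap of the terminal carbons, and it thought the s-cis acetyl would add a bit on top. The barrier was therefore expected to lie above what a chair would give, yet still within reach. On geometry, the forecaster reasoned that the methoxy group would let breaking run ahead of making. The new carbon-carbon contact should then be long, and the departing carbon-oxygen bond was expected to be stretched. The forecaster judged both bonds to be roughly midway between their two end values, so it concluded that the transition state would be central.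

Now I turn to the optimised structures, geometry before energy. I take the new bond. The saddle point has C8-C7 measuring 2.75 Å at the transition state, and I keep as reference C8-C7 measuring 1.54 Å at the product end of the path. On that distance, the blind forecast of 2.30 Å for C8-C7 at the transition state came out 0.45 Å too short. Next the departing bond. I note O5-C4 measuring 1.42 Å at the reactant end of the path, and the saddle point shows O5-C4 measuring 1.87 Å at the transition state. The forecast of 2.15 Å for O5-C4 came out 0.28 Å too long.

Is this really the saddle point I want? The vibrational analysis has a single imaginary frequency of 389i cm-1. In that motion, O5-C4 makes up 76% of the stretching of the two forming and breaking bonds in the imaginary mode.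

How far has each bond come? I need a convention: the bond orders are of Wiberg's kind, in the IAO basis and the charges are IAO charges, at B3LYP-D3(BJ)/def2-SVP. I find C8-C7 with a bond order of 0.16 at the transition state and O5-C4 with a bond order of 0.47. As progress, C8-C7 has made 16% of its change in bond order, and O5-C4 has made 49% of its change in bond order. For the pair, the two forming and breaking bonds have made 33% of their change in bond order on average. Where that places the saddle point on the path: the blind forecast that the transition state would be central does not hold: the transition state is early.

I check the sequence too. Along the path C8-C7 lags behind O5-C4, and along the path the bonds change in one stage.

Energy comes at the end. The convention stands here: what follows is electronic energy with zero-point energy at ωB97M-V/def2-TZVP on geometries from B3LYP-D3(BJ)/def2-SVP in the gas phase wherever nothing else is named, with each barrier counted from the reactant at its lowest located minimum. The balance of the two sides is a reaction energy of -37.0 kcal/mol in electronic energy with zero-point energy between the separate, relaxed molecules of the two sides at ωB97M-V/def2-TZVP//B3LYP-D3(BJ)/def2-SVP in the gas phase. For the climb, the calculation gives a barrier in electronic energy with zero-point energy above the reactant at its lowest located minimum at ωB97M-V/def2-TZVP//B3LYP-D3(BJ)/def2-SVP in the gas phase that comes to 24.8 kcal/mol. Against that figure, the blind forecast of 30.0 kcal/mol for the barrier in electronic energy with zero-point energy above the reactant at its lowest located minimum at ωB97M-V/def2-TZVP//B3LYP-D3(BJ)/def2-SVP in the gas phase came out 5.2 kcal/mol too high.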